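The diazo compound `COC(=O)[C:3](S(C)(=O)=O)=[N+:8]=[N-:2]` carries two groups on its diazo carbon C3, an ester group and a methylsulfonyl group. Its partner in the methyl member is `C[C:4]#[CH:6]`, with the methyl group on C4 and a hydrogen on C6. The reaction as drawn is `COC(=O)[C:3](S(C)(=O)=O)=[N+:8]=[N-:2].C[C:4]#[CH:6]>>COC(=O)[C@@:3]1(S(C)(=O)=O)[N:8]=[N:2][CH:6]=[C:4]1C`. C3-C4 forms and N2-C6 forms, so a ring of five atoms closes. The chloro member uses the same diazo compound with `Cl[C:4]#[CH:6]`, where chlorine stands on C4 in place of the methyl group. The one change therefore sits directly on an atom that gains a bond.

From the structures one would expect the two groups on C3 to make the diazo compound electron-poor. The forecaster reasoned that the filled orbital of the alkyne would donate into the empty orbital of the diazo compound. It reasoned that the methyl group would raise that filled orbital and suit the electrophilic partner. The forecaster argued that chlorine would on balance lower the filled orbital and weaken the match. It expected a distortion advantage for the chlorine-bearing alkyne to offset this only in part. The forecaster concluded that the methyl member would have the lower barrier, and it guessed a size for the gap.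

The level is ωB97M-V/def2-TZVP//B3LYP-D3(BJ)/def2-SVP in the gas phase, the energies are given in electronic energy and a barrier is counted from the separated molecules, unless something else is named. The blind forecast that the methyl member would have the lower barrier holds: the barrier in electronic energy above the separated molecules at ωB97M-V/def2-TZVP//B3LYP-D3(BJ)/def2-SVP in the gas phase for the methyl member, 21.8 kcal/mol, is lower than that for the chloro member, 23.0 kcal/mol. Between the two members, in the calculation, the barrier in electronic energy above the separated molecules at ωB97M-V/def2-TZVP//B3LYP-D3(BJ)/def2-SVP in the gas phase of the chloro member lies 1.2 kcal/mol above that of the methyl member. On the width of that separation, the blind forecast of 2.0 kcal/mol for the gap by which the methyl member would lie below the other, both barriers taken in electronic energy above the separated molecules at ωB97M-V/def2-TZVP//B3LYP-D3(BJ)/def2-SVP in the gas phase, came out 0.8 kcal/mol too large, which counts as a hit.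

For the transition states that come next, bond orders are Wiberg bond orders in the IAO basis and charges are IAO charges, at B3LYP-D3(BJ)/def2-SVP. The transition state is early in both members. The varied group stands on C4, at one end of the C3-C4 bond. The optimised structures show that C3-C4 at the transition state of the methyl member, 2.34 Å, is longer than that bond at the transition state of the chloro member, 2.29 Å. At the other new bond, N2-C6 at the transition state of the chloro member, 2.19 Å, is longer than that bond at the transition state of the methyl member, 2.10 Å. At the transition state of the chloro member, C3-C4 and N2-C6 are about equally far along.

The computed charges begin with the atom that bears the varied group: the charge on C4 at the transition state of the methyl member, 0.00 e, is more positive than that at the transition state of the chloro member, -0.13 e. Across the same new bond, the charge on C3 at the transition state of the methyl member, -0.30 e, is more negative than that at the transition state of the chloro member, -0.27 e. For the atoms of the other new bond, the two members are about the same in the charge on N2 and the charge on C6, all at the transition state.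

The step ends in the ring products `COC(=O)[C@@]1(S(C)(=O)=O)N=NC=C1C` and `COC(=O)[C@]1(S(C)(=O)=O)N=NC=C1Cl`. For the whole step, the reaction energy in electronic energy between the separate, relaxed molecules of the two sides at ωB97M-V/def2-TZVP//B3LYP-D3(BJ)/def2-SVP in the gas phase for the methyl member, -48.0 kcal/mol, is higher than that for the chloro member, -50.0 kcal/mol. A second pair of barriers completes the energies. The barrier in electronic energy above the separated molecules at B3LYP-D3(BJ)/def2-SVP in the gas phase for the methyl member, 15.0 kcal/mol, is lower than that for the chloro member, 16.3 kcal/mol.

Does the N2-C6 distance at the transition state go along with the barrier here?

In this pair the lower barrier in electronic energy above the separated molecules at ωB97M-V/def2-TZVP//B3LYP-D3(BJ)/def2-SVP in the gas phase goes with the shorter N2-C6 distance at the transition state.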